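How does the gap between the barriers of two reactions move on the way from electronic energy to free energy? `C[CH:7]=[O:8].C=[CH:11][C:1](N)=O>>C=[CH:11][C@@H:7](C)[O:8][C:1](N)=O` is the first reaction, and `N[CH2:9]N.N[CH:5]=[O:10]>>N[C@@H:5]([OH:10])[CH:9](N)N` is the second reaction. For the aldehyde and the unsaturated amide, C7-C11 forms, O8-C1 forms, and C1-C11 breaks. The carbon-oxygen double bond of the aldehyde changes too: C7-O8 drops to a single bond. In the second reaction, C9-C5 forms, H9-O10 forms, and C9-H9 breaks. The carbon-oxygen double bond of its amide changes too: C5-O10 drops to a single bond. At the transition state of the aldehyde reaction the reacting atoms make a ring of four atoms, C7, O8, C1 and C11. In the second reaction the ring at the transition state also has four atoms, C9, H9, O10 and C5.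

The aldehyde is `C[CH:7]=[O:8]`: a methyl group and a hydrogen sit on C7, and O8 is its carbonyl oxygen. The unsaturated amide is `C=[CH:11][C:1](N)=O`: C1 bears an amino group and a carbonyl oxygen, and it is bonded to C11, the inner carbon of a vinyl group. The product is `C=[CH:11][C@@H:7](C)[O:8][C:1](N)=O`. C7 now carries the methyl group, its hydrogen, O8 and the vinyl group, which is attached through C11. C1 keeps its amino group and its carbonyl oxygen, and O8 links it to C7. The vinyl group stood on C1 at the start and stands on C7 at the end. Its carbon-carbon double bond is drawn on both sides of the arrow, and the methyl group and the amino group carry no changing bond. New at the end are a carbamate group, running from O8 through C1 to the amino group, and a stereocentre at C7.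

The diamine `N[CH2:9]N` has two amino groups on C9, beside its hydrogens, among them H9. The amide `N[CH:5]=[O:10]` has an amino group and a hydrogen on C5, and O10 is its carbonyl oxygen. The product is `N[C@@H:5]([OH:10])[CH:9](N)N`. C5 now carries its amino group, its hydrogen, C9 and a hydroxyl group made of O10 and the former H9. C9 keeps both amino groups and its other hydrogen, and it has C5 where H9 stood. New at the end are that hydroxyl group and a stereocentre at C5, and the carbonyl group of the amide is gone.

Both reactions build a new carbon-carbon bond, both turn a carbon-oxygen double bond into a single bond, and both pass through a ring of four atoms. Each also brings a new partner to the oxygen of that carbonyl group: a carbon atom in the first reaction, a hydrogen atom in the second reaction. The bond that breaks is a carbon-carbon bond in the first reaction and a carbon-hydrogen bond in the second reaction. The drawings part in much else. The first reaction has a vinyl group, a methyl group and one amino group; the second reaction has three amino groups and neither of the other two groups. The product of the first reaction keeps a carbonyl group and a carbon-carbon double bond; the product of the second reaction has neither.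

For this pair of reactions, in the second reaction a hydrogen is among the atoms whose bonds form or break, in the first reaction none is; both start from two molecules and end as one; the two are paired because their electronic barriers lie within 5.0 kcal/mol, their heavy atoms within three, they share no molecule and are not of one class. In the first reaction the bonds to hydrogen sit on the methyl group, on C7, on the vinyl group and on the amino group. The second reaction has its bonds to hydrogen on the amino groups, on C9 and on C5.

All barriers here stand at ωB97M-V/def2-TZVP on geometries from B3LYP-D3(BJ)/def2-SVP in the gas phase; each barrier is counted from the separated molecules. Zero-point and thermal terms come from a frequency calculation at B3LYP-D3(BJ)/def2-SVP, at 298.15 K. The barrier of the first reaction, kind by kind, in kcal/mol: 74.4 (electronic energy), 75.3 (with zero-point energy), 74.4 (enthalpy), 88.3 (free energy, harmonic, 1 atm), 86.5 (free energy, low modes after Grimme, 1 M). The second reaction's barrier in kcal/mol: electronic energy 79.2; with zero-point energy 77.1; enthalpy 76.6; free energy (harmonic, 1 atm) 88.0; free energy (low modes after Grimme, 1 M) 86.6. Moving the standard state from 1 atm to 1 M lowers both free-energy barriers by 1.9 kcal/mol at 298.15 K (RT ln 24.46): in each reaction two molecules become one saddle point. The low modes' treatment after Grimme moves the first reaction's barrier by +0.1 and the second's by +0.5 kcal/mol in the last step, apart from the standard state.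

The second reaction's barrier is the higher by 4.8 kcal/mol in electronic energy; in free energy (low modes after Grimme, 1 M) no more than 1.0 kcal/mol lies between the two. Step by step, the first reaction's barrier less the second's changes by +3.0 with zero-point energy, by -0.4 on the way to enthalpy, by +2.5 on the way to free energy and by -0.4 kcal/mol in the last step: together +4.7 kcal/mol, from -4.8 kcal/mol in electronic energy to -0.1 kcal/mol in free energy (low modes after Grimme, 1 M); a plus raises the first reaction's barrier against the second's. No other step moves the gap as far as zero-point energy does; that step leads in 57 of every 100 pairs of this kind (a hydrogen at the changing bonds in one reaction alone; both from two molecules to one) chosen as this one is, computed alike, in which one step leads at all. Adding zero-point energy moves the second reaction's barrier by -2.1 and the first reaction's by +0.9 kcal/mol: the second reaction's step is the lower. The bond C9-H9 sits on the diamine of the second reaction, between the carbon that bears both amino groups and the hydrogen that ends on O10. Before anything changes the first reaction has nine bonds to hydrogen as drawn, the second nine. Above 2,500 cm-1 the first reaction has nine modes in the two separate molecules and nine at the saddle point, the second nine and eight; in both the first count equals the number of bonds to hydrogen atoms; the second reaction has one such mode fewer at its saddle point and one bond to hydrogen that breaks, C9-H9; the first reaction has none fewer and none that breaks. Of the two zero-point steps the modes above 2,500 cm-1 give -0.2 in the first reaction and -4.3 kcal/mol in the second, the lower in the second reaction; all other modes together give +1.1 in the first and +2.2 kcal/mol in the second. As in 67 of 100 pairs of this kind, the reaction with a hydrogen among the atoms whose bonds form or break has the lower zero-point step; this share is counted over all pairs of the kind, and asks only which zero-point step is the lower. The modes above 2,500 cm-1 are the stretches of the bonds to hydrogen; in the second reaction the hydrogen whose bond breaks has no such stretch at the saddle point, and that stretch's zero-point energy comes off the barrier; all other modes together close again 1.1 kcal/mol of the gap of 4.1 kcal/mol that the modes above 2,500 cm-1 put between the two zero-point steps.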